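When I pick up a ring-forming reaction like this one, I look first at what sits on each reacting atom. Take the 2-chlorophenyl member as drawn: `Clc1ccccc1[C:7]#[N+:4][O-:6].C[C:5]#[C:1]Br>>C[c:5]1[o:6][n:4][c:7](-c2ccccc2Cl)[c:1]1Br`. On one side stands the nitrile oxide `[O-:6][N+:4]#[C:7]c1ccccc1Cl`, a straight run of C7, N4 and O6. C7 carries the ring with the chlorine, N4 carries the positive formal charge, and O6 carries the negative one at the end of the run. On the other side stands the alkyne `C[C:5]#[C:1]Br`. C5 carries a methyl group, C1 carries bromine, and C1-C5 is drawn as a triple bond.

Two bonds form in every member, C7-C1 and O6-C5. They tie the two molecules into one ring of five atoms, made up of C7, N4, O6, C5 and C1, as in the product `C[c:5]1[o:6][n:4][c:7](-c2ccccc2Cl)[c:1]1Br`. The bromine ends up on C1, between C7 and C5, and the methyl group ends up on C5, next to O6.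

The alkyne is the same in all six members. Only the group on C7 changes. That group is bonded straight to a reacting atom, and its neighbours in the new ring are N4 and C1. Besides the member above, `[O-:6][N+:4]#[C:7]C1CC1` puts a cyclopropyl group on C7, `[O-][N+]#Cc1cccc(Cl)c1` a 3-chlorophenyl group, `C[Si](C)(C)C#[N+][O-]` a trimethylsilyl group, `[O-][N+]#Cc1cccc(F)c1` a 3-fluorophenyl group and `CCC#[N+][O-]` an ethyl group.

As drawn, they sort by the atom bonded to C7. In the 2-chlorophenyl, 3-chlorophenyl and 3-fluorophenyl members, that atom is a carbon of a benzene ring. The chlorine of the 2-chlorophenyl member stands on the ring carbon next to the attachment point, and in the two others the halogen stands one ring carbon beyond it. In the cyclopropyl and ethyl members, the atom is a saturated carbon, part of a ring of three carbons in the one and part of an open chain in the other. In the trimethylsilyl member it is silicon, with three methyl groups around it.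

That leaves plain questions for anyone planning to make these rings. How high is the climb for each group? Does silicon on C7 stand with the carbon groups or apart from them? Which other number moves from member to member along with the barrier: the reaction energy, a distance at the transition state, a charge?

Before any energy, the ground rules: energies are given in electronic energy at ωB97M-V/def2-TZVP//B3LYP-D3(BJ)/def2-SVP in the gas phase and a barrier is counted from the separated molecules, unless something else is named. Start with the member drawn above and its cyclopropyl neighbour: the barrier in electronic energy above the separated molecules at ωB97M-V/def2-TZVP//B3LYP-D3(BJ)/def2-SVP in the gas phase for the 2-chlorophenyl member, 15.0 kcal/mol, and that for the cyclopropyl member, 14.3 kcal/mol, are about the same. Setting the 3-chlorophenyl ring beside silicon, the barrier in electronic energy above the separated molecules at ωB97M-V/def2-TZVP//B3LYP-D3(BJ)/def2-SVP in the gas phase for the 3-chlorophenyl member, 15.5 kcal/mol, is lower than that for the trimethylsilyl member, 20.3 kcal/mol. The remaining pair puts the fluorine-bearing ring beside the open chain: the barrier in electronic energy above the separated molecules at ωB97M-V/def2-TZVP//B3LYP-D3(BJ)/def2-SVP in the gas phase for the 3-fluorophenyl member, 15.6 kcal/mol, and that for the ethyl member, 14.7 kcal/mol, are about the same. The series as a whole covers a range of 6.0 kcal/mol between the lowest and the highest value of the barrier in electronic energy above the separated molecules at ωB97M-V/def2-TZVP//B3LYP-D3(BJ)/def2-SVP in the gas phase in the series.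

Now the other end of the reaction, the finished ring. For the chlorine next to the attachment point, the calculation arrives at a reaction energy for the 2-chlorophenyl member of -87.2 kcal/mol in electronic energy between the separate, relaxed molecules of the two sides at ωB97M-V/def2-TZVP//B3LYP-D3(BJ)/def2-SVP in the gas phase. Beside it stands a reaction energy for the cyclopropyl member of -89.1 kcal/mol in electronic energy between the separate, relaxed molecules of the two sides at ωB97M-V/def2-TZVP//B3LYP-D3(BJ)/def2-SVP in the gas phase. Then comes a reaction energy for the 3-chlorophenyl member of -87.9 kcal/mol in electronic energy between the separate, relaxed molecules of the two sides at ωB97M-V/def2-TZVP//B3LYP-D3(BJ)/def2-SVP in the gas phase, and silicon on C7 brings a reaction energy for the trimethylsilyl member of -74.2 kcal/mol in electronic energy between the separate, relaxed molecules of the two sides at ωB97M-V/def2-TZVP//B3LYP-D3(BJ)/def2-SVP in the gas phase. The remaining two are a reaction energy for the 3-fluorophenyl member of -87.8 kcal/mol in electronic energy between the separate, relaxed molecules of the two sides at ωB97M-V/def2-TZVP//B3LYP-D3(BJ)/def2-SVP in the gas phase and a reaction energy for the ethyl member of -88.7 kcal/mol in electronic energy between the separate, relaxed molecules of the two sides at ωB97M-V/def2-TZVP//B3LYP-D3(BJ)/def2-SVP in the gas phase.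

Does the reaction energy go along with the barrier here?

Among the six members, in every pair that differs in both, the lower barrier in electronic energy above the separated molecules at ωB97M-V/def2-TZVP//B3LYP-D3(BJ)/def2-SVP in the gas phase goes with the lower reaction energy between the separate, relaxed molecules of the two sides.

Next comes the structure at the top of the climb. By bond order is meant the Wiberg bond order in the IAO basis, by charge the IAO charge, at B3LYP-D3(BJ)/def2-SVP. As for where that top lies on the path, the transition state is early in all six members. How far has each new bond come? C7-C1 and O6-C5 are about equally far along at the transition state of the 2-chlorophenyl member. Turning to the open chain, at the transition state of the ethyl member, C7-C1 and O6-C5 are about equally far along.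

What are the actual distances? Start at C7, the carbon that carries the group: in rising order of the length of C7-C1 at the transition state: the trimethylsilyl member, 2.22 Å; the 2-chlorophenyl member, 2.26 Å, and the cyclopropyl member, 2.27 Å, and the ethyl member, 2.27 Å, and the 3-chlorophenyl member, 2.28 Å, and the 3-fluorophenyl member, 2.28 Å, about the same. The charge on that same carbon is the next thing to read: in rising order of the charge on C7 at the transition state: the trimethylsilyl member, -0.24 e; the 2-chlorophenyl member, 0.04 e, and the 3-chlorophenyl member, 0.04 e, and the 3-fluorophenyl member, 0.04 e, and the cyclopropyl member, 0.04 e, and the ethyl member, 0.05 e, about the same.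

That leaves the oxygen end of the new ring. The optimised structures have O6-C5 at 2.33 Å at the transition state of the 2-chlorophenyl member, O6-C5 at 2.35 Å at the transition state of the cyclopropyl member and O6-C5 at 2.31 Å at the transition state of the 3-chlorophenyl member. Silicon and the two remaining groups complete the set with O6-C5 at 2.27 Å at the transition state of the trimethylsilyl member, O6-C5 at 2.31 Å at the transition state of the 3-fluorophenyl member and O6-C5 at 2.34 Å at the transition state of the ethyl member.

Does the O6-C5 distance at the transition state go along with the barrier?

Among the six members, in every pair that differs in both, the lower barrier in electronic energy above the separated molecules at ωB97M-V/def2-TZVP//B3LYP-D3(BJ)/def2-SVP in the gas phase goes with the longer O6-C5 distance at the transition state.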